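`O=[N+]([O-])c1ccc([N:3]=[N+:6]=[N-:7])cc1.C[C:2]#[C:4]Br>>C[c:2]1[n:3](-c2ccc([N+](=O)[O-])cc2)[n:6][n:7][c:4]1Br`

`CC(C)(C)[N:3]=[N+:6]=[N-:7].C[C:2]#[C:4]Br>>CC(C)(C)[n:3]1[n:6][n:7][c:4](Br)[c:2]1C`

The pair shown is made of two reactions of a single class: each time, from left to right as drawn, a 1,3-dipolar cycloaddition of an azide to an alkyne.

A single group separates the two reactions: N3 carries a 4-nitrophenyl group in the 4-nitrophenyl member and a tert-butyl group in the tert-butyl member. On the left-hand side of each member stand two separate molecules: an azide, with its chain of N3, N6 and N7, and the same alkyne, whose C2 bears a methyl group and whose C4 bears bromine. On the right-hand side stands one molecule, built on a five-membered ring of N3, N6, N7, C4 and C2. The right-hand side of both members has two bonds that the left-hand side lacks: N3-C2 and N7-C4, which join the two ends of the azide chain to the two carbons of the alkyne. The drawing shows no connection gone between any two atoms; C2-C4, a triple bond on the left-hand side, and N6-N7, a double bond in the azide chain, both stand in the ring on the right-hand side. The formal charges of the chain, plus on N6 and minus on N7, are absent from the right-hand side. The changed group sits directly on N3, an atom with a new bond, on both sides of each reaction. In the 4-nitrophenyl member, N3 is bonded to a carbon of the benzene ring, and the nitro group stands further off, on the ring carbon opposite that one. In the tert-butyl member, N3 is bonded to the quaternary carbon of the group, which bears three methyl groups.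

The reaction energies compared are electronic ones, for the gas phase; which member has the lower, that is the more negative, reaction energy is said only for differences above 1.0 kcal/mol; either member's reaction energy is a difference between the separate, relaxed molecules of the two sides: right-hand side less left-hand side; structures are not part of the comparison: reactants and products are those optimised at B3LYP-D3(BJ)/def2-SVP for both levels. The 4-nitrophenyl member has a reaction energy of -70.8 kcal/mol at B3LYP-D3(BJ)/def2-SVP, the tert-butyl member one of -73.6 kcal/mol: a difference of 2.8 kcal/mol, and the tert-butyl member lies lower. At B3LYP-D3(BJ)/def2-TZVP the reaction energy of the 4-nitrophenyl member is -64.3 kcal/mol and that of the tert-butyl member -66.2 kcal/mol; the tert-butyl member's reaction energy is the lower of the two, by 1.9 kcal/mol. Run the tert-butyl member's reaction forwards and the 4-nitrophenyl member's backwards, on paper: the energy of that exchange is the tert-butyl member's reaction energy less the 4-nitrophenyl member's. The 4-nitrophenyl member's reaction energy shifts by +6.5 kcal/mol between B3LYP-D3(BJ)/def2-SVP and B3LYP-D3(BJ)/def2-TZVP; the tert-butyl member's shifts by +7.4 kcal/mol; the difference reads -2.8 kcal/mol at B3LYP-D3(BJ)/def2-SVP and -1.9 kcal/mol at B3LYP-D3(BJ)/def2-TZVP and so changes by 0.9 kcal/mol. From 504 reactions of this class 697 pairs were formed and counted: signs aside, the median is 8.3 kcal/mol for a reaction energy's shift and 0.5 kcal/mol for a difference's change, and 0.9 kcal/mol bounds the change in eight pairs out of ten; a lower member is named at B3LYP-D3(BJ)/def2-SVP in 438 pairs; at B3LYP-D3(BJ)/def2-TZVP that member stays lower in 390, gives way in none, and the call is too close in 48; this pair is one of the pairs counted for the class. Looking ahead to the next pair of this class, no correction is applied: the difference at B3LYP-D3(BJ)/def2-SVP is taken over at B3LYP-D3(BJ)/def2-TZVP, and eight times out of ten that misses by 0.9 kcal/mol or less; of the 438 ranked pairs the ranking survives in 390; for a single reaction energy the median shift is 8.3 kcal/mol: at least twice a difference's 0.5 kcal/mol; what is measured is the change of level, not the error of either level. The rule, applied to this pair, misses by 0.9 kcal/mol, within the 0.9 kcal/mol allowed; at B3LYP-D3(BJ)/def2-SVP as at B3LYP-D3(BJ)/def2-TZVP, the lower reaction energy belongs to the tert-butyl member.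

How often such an estimate holds was counted on some computed cases of the class; for further cases it may hold less often.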